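Notes to self, so I can reread this cold. What the forecaster could see: the two structures, the bonds that change, the level, the medium and what was asked. What it could not see: any number of the calculation. So everything up to the first number below is reasoning from drawings.

The step as drawn: `C[S:9]C.C[CH:1](C)[S+:4](C)C>>C[S+:9](C)[CH:1](C)C.C[S:4]C`. The step drawn here, read from left to right, is a bimolecular transfer of an alkyl group from an onium salt to a sulfide. Partner A is `CSC`, which bears S9, and partner B is `CC(C)[S+](C)C`, which bears C1 and S4.

Reading the drawing. S9 carries two methyl groups and no formal charge. C1 carries two methyl groups, one hydrogen and S4. S4 has two methyl groups of its own and the formal positive charge. S9-C1 forms and C1-S4 breaks, and no other bond changes. On the right the formal positive charge stands on S9, and S4 has none. Wipe the labels off and both sides show one and the same pair of species.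

Now the forecast. The forecaster reasoned that the incoming and the departing group were one species. It concluded that the transition state would have to be symmetric in the two carbon-sulfur bonds, and that its position would be central by construction. The forecaster pictured a backside displacement at C1 with S9 and S4 on opposite sides.

The height came next. The forecaster thought the two methyl groups on C1 would raise the barrier above what a primary centre would give. It thought a soft sulfur attacking a soft sulfonium centre would be a good match. The forecaster judged the sulfide a moderate nucleophile and a moderate leaving group. It assumed that no strong driving force would be at work. The forecaster guessed one figure for the barrier above the complex of the two partners.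

Then the lengths. The forecaster reasoned that both partial bonds of a symmetric transition state would be stretched past a normal carbon-sulfur single bond. It thought the secondary carbon might add a little to that stretch. The forecaster concluded that S9-C1 and C1-S4 would be equal by symmetry, and it guessed one length for both.

Now the calculation, beginning with the geometry. The saddle point has a single imaginary frequency of 342i cm-1, and the path runs in one stage. S9-C1 makes up 50% of the stretching of the two forming and breaking bonds in the imaginary mode, and C1-S4 makes up 50% of the stretching of the two forming and breaking bonds in the imaginary mode.

What are the lengths at the two ends? The bond that breaks starts out with a C1-S4 distance of 1.86 Å at the reactant end of the path, and the new bond ends up with an S9-C1 distance of 1.86 Å at the product end of the path.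

And at the saddle point itself? The optimised structure has an S9-C1 distance of 2.57 Å at the transition state. The forecast of 2.45 Å for S9-C1 came out 0.12 Å too short, which counts as a hit. The same structure has a C1-S4 distance of 2.57 Å. The forecast of 2.45 Å for C1-S4 came out 0.12 Å too short, which counts as a hit.

A note on terms before going on: by bond order is meant the Wiberg bond order in the IAO basis, by charge the IAO charge, at B3LYP-D3(BJ)/ma-def2-SVP (with p functions on hydrogen).

How far has each bond come at the saddle point? The structure carries a bond order of 0.34 for S9-C1 at the transition state, alongside a bond order of 0.34 for C1-S4. S9-C1 stands at 36% of its change in bond order, and C1-S4 stands at 64% of its change in bond order. The two forming and breaking bonds have made 50% of their change in bond order on average, with a synchronicity of 0.72 at the transition state. The blind forecast that the transition state would be central holds: this is a central transition state.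

Then the charge, atom by atom. S9 carries 0.05 e on S9 at the reactant end of the path and then 0.26 e on S9 at the transition state. S4 carries 0.70 e on S4 at the reactant end of the path and then 0.26 e on S4 at the transition state. C1 carries -0.14 e on C1 at the reactant end of the path and then 0.07 e on C1 at the transition state. Between the two molecules, partner A has given up 0.29 e of charge at the transition state, and partner B has taken up 0.29 e of charge at the transition state. On the frontier orbitals, the gap from the HOMO of partner A to the LUMO of partner B at B3LYP-D3(BJ)/ma-def2-SVP (with p functions on hydrogen), 5.9 eV, is smaller than the gap from the HOMO of partner B to the LUMO of partner A at B3LYP-D3(BJ)/ma-def2-SVP (with p functions on hydrogen), 9.6 eV.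

How high is the climb? Unless something else is named, barriers are counted from the complex of the two partners and given in free energy (harmonic, 1 M), in a conductor-like polarizable continuum model of acetonitrile, at ωB97M-V/def2-TZVP//B3LYP-D3(BJ)/ma-def2-SVP (with p functions on hydrogen); the geometries were optimised in that medium too. For the step as a whole, the calculation has a reaction energy that comes to -0.5 kcal/mol between the minima at the two ends of the path, in free energy (harmonic, 1 M) at ωB97M-V/def2-TZVP//B3LYP-D3(BJ)/ma-def2-SVP (with p functions on hydrogen) in a conductor-like polarizable continuum model of acetonitrile. Level after level on the same structures (the saddle point and the minima on both sides, from B3LYP-D3(BJ)/ma-def2-SVP (with p functions on hydrogen)), the barrier in free energy (harmonic, 1 M) above the complex of the two partners in a conductor-like polarizable continuum model of acetonitrile reads 20.8 kcal/mol at B3LYP-D3(BJ)/ma-def2-SVP (with p functions on hydrogen), 21.7 kcal/mol at B3LYP-D3(BJ)/def2-TZVP, 26.9 kcal/mol at M06-2X/def2-TZVP, 25.5 kcal/mol at PBE0-D3(BJ)/def2-TZVP and 27.6 kcal/mol at ωB97M-V/def2-TZVP. The blind forecast of 22.0 kcal/mol for the barrier in free energy (harmonic, 1 M) above the complex of the two partners at ωB97M-V/def2-TZVP//B3LYP-D3(BJ)/ma-def2-SVP (with p functions on hydrogen) in a conductor-like polarizable continuum model of acetonitrile came out 5.6 kcal/mol too low.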